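`F[C:3]1=[CH:10][C@@H:9]2[CH:6]=[CH:11][C@H:1]1[CH2:4][CH2:7]2>>F[c:3]1[cH:10][cH:9][cH:6][cH:11][cH:1]1.[CH2:4]=[CH2:7]`

`N#Cc1ccc([C:3]2=[CH:10][C@@H:9]3[CH:6]=[CH:11][C@H:1]2[CH2:4][CH2:7]3)cc1>>N#Cc1ccc(-[c:3]2[cH:10][cH:9][cH:6][cH:11][cH:1]2)cc1.[CH2:4]=[CH2:7]`

The two reactions shown share their class: either one, taken from left to right as drawn, is a retro-Diels-Alder loss of an alkene from a bicyclooctadiene to an arene.

The single change between the two structures is the group on C3: a fluorine atom in the fluoro member, a 4-cyanophenyl ring in the 4-cyanophenyl member, joined to C3 through one of its ring carbons, with the cyano group on the ring carbon opposite that link. The left-hand side of each reaction holds one bicyclic molecule: a six-membered ring of C1, C3, C10, C9, C6 and C11, with C1 and C9 bridged by the two methylene carbons C4 and C7. The right-hand side holds two molecules: ethene, made of C4 and C7, and the arene built on the six ring atoms. The bond changes are the same for both members. C9-C7 and C1-C4 break. C4-C7 rises to a double bond. C9-C10, C9-C6, C3-C1 and C1-C11 gain double-bond character as bonds of the arene ring. C10-C3 and C11-C6, drawn double on the left, are ring bonds of that arene on the right. On the left, the group sits on an atom of two changing bonds, C10-C3 and C3-C1, and next to C1, which holds the breaking bond C1-C4. C9, with the breaking bond C9-C7, is further off, with C10 between it and C3. On the right, the group sits on C3 of the arene, and in the 4-cyanophenyl member that makes a biaryl.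

Both reaction energies are defined alike: the difference between the separate, relaxed molecules of the two sides, with the left-hand side subtracted; what is compared throughout is the electronic reaction energy in the gas phase; a difference of 1.0 kcal/mol or less is too close to call; above that, the lower reaction energy is the more negative or less positive one; the same structures, those optimised at B3LYP-D3(BJ)/def2-SVP, are used at both levels. Taken at M06-2X/def2-TZVP, the reaction energy is -3.7 kcal/mol in the fluoro member's case and -1.1 kcal/mol in the 4-cyanophenyl member's: a difference of 2.6 kcal/mol, and the fluoro member lies lower. At ωB97M-V/def2-TZVP the fluoro member shows a reaction energy of -0.8 kcal/mol, the 4-cyanophenyl member one of 1.8 kcal/mol; the fluoro member's reaction energy is the lower of the two, by 2.6 kcal/mol. The 4-cyanophenyl member's reaction energy less the fluoro member's equals the energy of an exchange on paper, in which the 4-cyanophenyl member's reaction runs forwards and the fluoro member's backwards. On going from M06-2X/def2-TZVP to ωB97M-V/def2-TZVP the reaction energy of the fluoro member shifts by +2.9 kcal/mol, the one of the 4-cyanophenyl member by +2.9 kcal/mol: the difference stays at +2.6 kcal/mol, the same to the tenth. From 83 reactions of this class 86 pairs were formed and counted: by size, reaction energies shift by 3.2 kcal/mol in the median and differences change by 0.1 kcal/mol; eight in ten differences change by no more than 0.3 kcal/mol; ranking is possible at M06-2X/def2-TZVP for 38 pairs: at ωB97M-V/def2-TZVP the ranking comes out the same in 35, opposite in none, too close to call in 3; that count includes this pair. For one more pair from the class, take the difference at ωB97M-V/def2-TZVP to be its value at M06-2X/def2-TZVP: within 0.3 kcal/mol of that value eight times out of ten; of the 38 ranked pairs the ranking survives in 35; for a single reaction energy the median shift is 3.2 kcal/mol, two times the difference's 0.1 kcal/mol or more; agreement between the two settings is counted; the accuracy of either level is a separate matter. The rule holds exactly here: the difference is the same to the tenth at both settings; the ranking is the same both times: the fluoro member lies lower at M06-2X/def2-TZVP and at ωB97M-V/def2-TZVP.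

How often such an estimate holds was counted on some computed cases of the class; for further cases it may hold less often.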